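Groups on the drawing, for later me: `C[c:6]1[n:11][cH:1][cH:9][n:3][n:7]1.CS/[CH:4]=[CH:8]/C>>CS[C@@H:4]1[C@@H:9]2[CH:1]=[N:11][C@@:6](C)([N:7]=[N:3]2)[C@H:8]1C`. In the azine, C6 carries a methyl group and stands between two ring nitrogens, N7 and N11. C9, across the ring from C6, carries a hydrogen, and its ring neighbours are N3 and C1; C1 carries a hydrogen too. In the alkene, C4 carries a methylthio group, which puts sulfur directly on one alkene carbon, and C8 carries a methyl group. Each alkene carbon also has one hydrogen.

As drawn, from left to right, this step is a Diels-Alder reaction of an azine with an alkene.

Now the account of the bonds. The azine ring holds three nitrogens and three carbons, with N7 and N3 adjacent and N11 apart from them, between C6 and C1. Two bonds form, and both run from the alkene to this ring. C6-C8 forms between the two methyl-bearing carbons. C9-C4 forms between the ring carbon with the hydrogen and the sulfur-bearing alkene carbon. The alkene bond C8-C4 drops to a single bond. Inside the azine ring, C6-N7, N3-C9, C6-N11 and C1-C9 each drop to a single bond, while N7-N3 rises to a double bond and N11-C1 rises to a double bond. No pair of atoms bonded in the reactants comes apart in the drawing, and every atom of both molecules is still there in the product.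

The product is a bicycle with C6 and C9 as bridgeheads. Three two-atom bridges join them: N7 and N3 with a double bond between them, N11 and C1 with a double bond between them, and C8 and C4 with a single bond between them. Any two bridges and the bridgeheads make a six-membered ring. C6 now has four neighbours other than hydrogen: its methyl carbon, N7, N11 and C8. C9 has N3, C1, C4 and its hydrogen. The methylthio group stays on C4, next to the bridgehead C9, and the two methyl groups stay on C6 and C8, which are now bonded to each other.

A bond's progress is the share made of its change in Wiberg bond order from end to end of the path; the energies, electronic, in the gas phase, at B3LYP-D3(BJ)/def2-SVP, count from the complex of the two partners. 29.1 kcal/mol is the barrier, -1.3 kcal/mol the reaction energy. The saddle point has C6-C8 at 2.07 Å (bond order 0.46) and C9-C4 at 2.13 Å (bond order 0.42). The 210 steps of its class, computed alike, have a median of 42% for how far the two forming bonds have come at the saddle point, and eight of ten lie between 39% and 44%; here it is 47% on the mean: this step lies over the upper end of that span. Of these steps the half with a reaction energy of -7.0 kcal/mol or under has its saddle points at a median of 41%, the other half at 43%: in this class the bonds have come less far at the saddle points of the more downhill steps; this step is of the less downhill half. Its class beside two others computed alike, in the order of their median reaction energies; each gives that median and the median of how far the bonds have come at the saddle points: 274 steps of the kind a retro-Diels-Alder loss of dinitrogen from a 3,6-dihydropyridazine to a diene: -31.5 kcal/mol, 38%; 90 steps of the kind a Wolff rearrangement: -23.2 kcal/mol, 40%; this step's own class, 210 steps: -7.0 kcal/mol, 42%. Eight of ten or more of the steps of this step's class keep within 3 points of its median; allow for as much on a next step of the class; less far the more downhill that next step is. For steps of this kind the more reliable ωB97M-V/def2-TZVP puts the reaction energy about 6 kcal/mol lower than B3LYP-D3(BJ)/def2-SVP does, which would make it about -7 kcal/mol for this step. At ωB97M-V/def2-TZVP the median reaction energy for this step's class would be about -13 kcal/mol in place of -7.0 kcal/mol. At ωB97M-V/def2-TZVP the median reaction energy for the Wolff rearrangement would be about -33 kcal/mol in place of -23.2 kcal/mol.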